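Two rings are drawn side by side, `CN1[CH2:7][CH:4]=[CH:8][CH2:5]1` and `CO[C:8]1=[CH:4][CH2:7]N(C)[CH2:5]1`. Each is a five-membered ring with one nitrogen, and that nitrogen carries a methyl group. The two ring carbons beside the nitrogen, C5 and C7, are saturated, and each gives up one hydrogen: H5 from C5, H7 from C7. H7-C7 breaks, C5-H5 breaks and H7-H5 forms. The other two ring carbons, C4 and C8, carry the double bond. The one change sits on C8: a hydrogen in the first ring, a methoxy group in the second. C8 is bonded directly to C5, the carbon that loses H5, and C4 stands between C8 and C7.

What should a methoxy group do in that position? From the structures one would expect the oxygen lone pair to feed into the double bond between C4 and C8 in the reactant. The forecaster reasoned that at the transition state this double bond would be merging into a cyclic pi system that already carries the ring nitrogen. The forecaster thought the oxygen lone pair would compete with the nitrogen lone pair there and would have less to gain. It concluded that the methoxy group would lower the reactant more than the transition state. The forecaster expected the hydrogen member to have the lower barrier, and it guessed a figure for the gap between the two.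

What follows is electronic energy at ωB97M-V/def2-TZVP on geometries from B3LYP-D3(BJ)/def2-SVP in the gas phase wherever nothing else is named, with each barrier counted from the reactant at its lowest located minimum. The blind forecast that the hydrogen member would have the lower barrier holds: the barrier in electronic energy above the reactant at its lowest located minimum at ωB97M-V/def2-TZVP//B3LYP-D3(BJ)/def2-SVP in the gas phase for the hydrogen member, 47.4 kcal/mol, is lower than that for the methoxy member, 50.8 kcal/mol. On the size of the gap, the blind forecast of 1.5 kcal/mol for the gap by which the hydrogen member would lie below the other, both barriers taken in electronic energy above the reactant at its lowest located minimum at ωB97M-V/def2-TZVP//B3LYP-D3(BJ)/def2-SVP in the gas phase, came out 1.9 kcal/mol too small, which counts as a hit. From hydrogen to methoxy on C8, the barrier in electronic energy above the reactant at its lowest located minimum at ωB97M-V/def2-TZVP//B3LYP-D3(BJ)/def2-SVP in the gas phase of the methoxy member lies 3.4 kcal/mol above that of the hydrogen member.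

The transition states come next. Bond orders are Wiberg bond orders in the IAO basis, at B3LYP-D3(BJ)/def2-SVP. The methoxy group stands on C8, next to C5. The bond to ask about is C5-H5, beside H7-C7 at the other carbon that flanks the nitrogen. C5-H5 and H7-C7 are about equally far along at the transition state of the hydrogen member. Turning to the methoxy ring, at the transition state of the methoxy member, C5-H5 and H7-C7 are about equally far along.

And the new bond H7-H5, and how evenly the three bonds change? The two members are about the same in the mean share of their change in bond order that the three forming and breaking bonds have made, the share of its change in bond order that H7-H5 has made, the share of its change in bond order that H7-C7 has made, the share of its change in bond order that C5-H5 has made and the synchronicity, all at the transition state. On the position of the saddle point along the path, the transition state is central in both members.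

Where does each step end? The rings finish as `Cn1cccc1` and `COc1ccn(C)c1`, each with a molecule of hydrogen set free. The reaction energy in electronic energy between the separate, relaxed molecules of the two sides at ωB97M-V/def2-TZVP//B3LYP-D3(BJ)/def2-SVP in the gas phase for the hydrogen member, 5.3 kcal/mol, is lower than that for the methoxy member, 11.9 kcal/mol.

One more pair of barriers closes the account. The barrier in electronic energy above the reactant at its lowest located minimum at B3LYP-D3(BJ)/def2-SVP in the gas phase for the methoxy member, 48.1 kcal/mol, is higher than that for the hydrogen member, 45.2 kcal/mol.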